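In `N[C:1](N(O)O[CH2:8][OH:3])=[O:9]` the carbonyl carbon C1 bears an amino group and a nitrogen that carries a hydroxyl group and an oxygen substituent. That oxygen leads on to C8, a carbon holding H8 and the hydroxyl group made of O3 and H3. O9 is the carbonyl oxygen on C1. The product `N[CH:1](N(O)O[CH:8]=[O:3])[OH:9]` has both hydrogens at the other end of the molecule. Reading the two drawings side by side gives the list of changes. C8-H8 breaks and C1-H8 forms, which moves a hydrogen from carbon to carbon. O3-H3 breaks and O9-H3 forms, which moves the second hydrogen from oxygen to oxygen. C8-O3 rises to a double bond, leaving a formyl ester at C8, and C1-O9 drops to a single bond, leaving a hydroxyl group on a carbon with four single bonds. At the saddle point the reacting atoms form a ring of six atoms.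

The saddle point and the minima on both sides of it were optimised at B3LYP-D3(BJ)/def2-SVP in the gas phase; every other level enters as a single point on those geometries. How high is the barrier for this double hydrogen transfer, and how far does the number depend on the level at which it is evaluated? As a convention, barriers are counted from the minimum at the reactant end of the path; unless something else is named they are given in electronic energy, in the gas phase, at B3LYP-D3(BJ)/def2-SVP.

The shifts come before the barriers themselves. Within the same basis set, at B3LYP-D3(BJ)/def2-SVP, in electronic energy, the D3(BJ) dispersion term moves the barrier, counted from the minimum at the reactant end of the path, by 0.3 kcal/mol, which counts as about the same. What does each of the two levels with the triple-zeta basis do to the number? For one of them, set against B3LYP-D3(BJ)/def2-SVP, M06-2X/def2-TZVP//B3LYP-D3(BJ)/def2-SVP raises the barrier, counted from the minimum at the reactant end of the path, by 4.6 kcal/mol, both in electronic energy in the gas phase. For the other, set against B3LYP-D3(BJ)/def2-SVP, ωB97M-V/def2-TZVP//B3LYP-D3(BJ)/def2-SVP raises the barrier, counted from the minimum at the reactant end of the path, by 3.1 kcal/mol, both in electronic energy in the gas phase.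

The barriers themselves come next, the geometry's own level at the head of the series: on the geometries optimised at B3LYP-D3(BJ)/def2-SVP, the saddle point's and those of the minima on both sides, the barrier in electronic energy above the minimum at the reactant end of the path in the gas phase comes to 47.2 kcal/mol at B3LYP-D3(BJ)/def2-SVP, 46.9 kcal/mol at B3LYP/def2-SVP, 51.8 kcal/mol at M06-2X/def2-TZVP and 50.4 kcal/mol at ωB97M-V/def2-TZVP.

There remains the energy difference between the two ends of the path. At the geometry's own level the calculation finds a reaction energy in electronic energy between the minima at the two ends of the path at B3LYP-D3(BJ)/def2-SVP in the gas phase that comes to 5.6 kcal/mol. Leaving the dispersion term out yields a reaction energy in electronic energy between the minima at the two ends of the path at B3LYP/def2-SVP//B3LYP-D3(BJ)/def2-SVP in the gas phase that comes to 5.2 kcal/mol. The single points at the third level lead to a reaction energy in electronic energy between the minima at the two ends of the path at M06-2X/def2-TZVP//B3LYP-D3(BJ)/def2-SVP in the gas phase that comes to 6.1 kcal/mol. The series closes with a reaction energy in electronic energy between the minima at the two ends of the path at ωB97M-V/def2-TZVP//B3LYP-D3(BJ)/def2-SVP in the gas phase that comes to 4.8 kcal/mol.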